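Which bonds have to be made and broken in `CN(C)C(=O)[C@@H:1]([CH3:6])[O:7][CH:5]=[O:3]>>CN(C)C(=O)[CH:1]=[CH2:6].[O:7]=[CH:5][OH:3]`? H6-O3 forms, H6-C6 breaks and C1-O7 breaks. That is one bond made and two lost.

What happens to the bonds that survive? C6-C1 rises to a double bond. O7-C5 rises to a double bond as well. C5-O3 drops to a single bond.

Where do these atoms stand in the reactant? C1 carries four different groups: the carbonyl carbon of the dimethylamide group, one hydrogen, the methyl carbon C6 and the ester oxygen O7. C6 carries three hydrogens, and H6 is one of them. O7 is joined to the formyl carbon C5, and C5 bears the doubly bonded oxygen O3 and one hydrogen of its own. The reactant is therefore a formate ester, with the ester oxygen on the carbon next to the amide carbonyl. No atom in it bears a formal charge.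

Which atom receives the hydrogen? O3, the carbonyl oxygen of the formate group, receives H6 from C6. C5 stays bonded to both oxygens and to its hydrogen on each side of the arrow, and the changes at C5 are changes of bond order alone.

What comes out? The products are two molecules. One is `[CH2:6]=[CH:1]C(=O)N(C)C`, with the double bond between C1 and C6 and the dimethylamide group drawn as in the reactant. The other is `[O:7]=[CH:5][OH:3]`, formic acid, in which O7 is the carbonyl oxygen and O3 carries the former H6.

What does the saddle point between them look like? In the transition state of this step the amide carbonyl group is s-cis to the forming C6-C1 double bond, and the reacting atoms form a ring of six atoms: H6, O3, C5, O7, C1 and C6.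

How high does that saddle point lie? No structure was relaxed in a solvent: each number there rests on single points at the gas-phase geometries and is set against the gas phase; energies are electronic, at B3LYP-D3(BJ)/def2-SVP, the barrier counted from the minimum at the reactant end of the path; 0.5 kcal/mol or less counts as about the same. For this step the calculation finds a barrier of 44.9 kcal/mol in the gas phase.

With the conductor-like model, acetonitrile raises the barrier by 0.9 kcal/mol; toluene raises it by 0.5 kcal/mol: the second counts as about the same as in the gas phase. With SMD, acetonitrile raises the barrier by 1.1 kcal/mol; toluene raises it by 0.6 kcal/mol. Which of the two continuum models is used, the conductor-like one or SMD, moves the barrier by no more than 0.5 kcal/mol for either solvent.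

By charge is meant the IAO charge. The named atoms as drawn are C1, C5, C6, O3, O7 and H6: at them H6-O3 forms, H6-C6 and C1-O7 break, C6-C1 and O7-C5 rise to double bonds, and C5-O3 drops to a single bond. At the transition state the named atoms bear 0.39 e more charge, signs aside, than at the reactant end of the path. Take 100 steps computed alike whose named atoms bear over 0.10 e more charge, signs aside, at the transition state: acetonitrile in the conductor-like model lowers the barrier in 64 of them, leaves it about the same in 20 and raises it in 16; this step is among the 16 with the higher barrier; in SMD acetonitrile raises this step's barrier.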